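Notes to self on this step: `c1[n:3]cc(Cc2c(nsc2)-c2ccccc2)cc1C.[CH3:2][Br:6]>>n1scc(Cc2c[n+:3]([CH3:2])cc(c2)C)c1-c1ccccc1.[Br-:6]`. As drawn, both ring carbons bonded to N3 carry only hydrogen. The ring methyl group and the methylene link stand on ring carbons that are not bonded to N3. The methylene link joins the pyridine-type ring to a five-membered ring with sulfur and nitrogen, and that ring bears a phenyl group. C2 is a plain methyl carbon, with three hydrogens and Br6 on it. N3-C2 forms and C2-Br6 breaks. In the product N3 carries a formal positive charge and Br6 stands alone as bromide.

What happens here is a substitution of halide by the ring nitrogen of a pyridine-type heteroarene.

The forecaster reasoned that making an ion pair from two neutral molecules would cost a great deal of energy. It thought the groups on the ring would make N3 somewhat more nucleophilic than in the parent pyridine. Bromide was expected to leave more easily than chloride. It also reasoned that the attraction between the two molecules would help the barrier. The forecaster expected the transition state to lie toward the product side because the charge separation would push it there. It pictured C2-Br6 as strongly stretched and N3-C2 as fairly advanced but short of its final length.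

Now for the numbers.

A neural network potential named OrbMol v2 provided the structures and energies.

For everything below, values are gas-phase electronic energy, measured from the isolated molecules, except where stated.

On the reactant side the calculation returns a C2-Br6 length of 1.94 Å at the path's start. The optimised transition state shows N3-C2 at 1.92 Å and C2-Br6 at 2.48 Å in the transition state. The product has N3-C2 at 1.47 Å at the product end of the path.

As to the forming bond, the blind forecast of 2.02 Å for N3-C2 at the saddle point proved 0.10 Å too long. The guess of 2.45 Å for C2-Br6 was 0.03 Å too short.

How far has each bond changed? Here GFN2-xTB yielded the Wiberg bond orders and the charges. The saddle point carries a bond order of 0.40 for N3-C2 in the transition structure and a bond order of 0.54 for C2-Br6.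

Which partner gives electrons? The substrate has given up charge at the saddle point, and the bromomethane has taken up charge at the saddle point.

How high is the step? The climb comes out as a 22.4 kcal/mol barrier. The blind guess of 20.0 kcal/mol for the barrier turned out 2.4 kcal/mol too low. The path began from a single initial conformer. The potential aims to copy ωB97M-V with def2-TZVPD.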